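The dipole `CC[N+:5](=[CH2:9])[O-:2]` carries an ethyl group on N5, a formal positive charge on N5 and a formal negative charge on O2, and an unsubstituted methylene end at C9. In its partner `O=C(C(F)(F)F)[CH:7]=[CH2:6]` the terminal methylene carbon C6 is doubly bonded to C7, and C7 bears a ketone group whose other substituent is a trifluoromethyl group. Two new bonds are drawn in the product `CC[N:5]1[CH2:9][C@H:7](C(=O)C(F)(F)F)[CH2:6][O:2]1`: C9-C7 forms and O2-C6 forms. C9-N5 drops to a single bond and C7-C6 drops to a single bond. The reacting atoms make up a ring of five atoms at the transition state, which is exo with the enone s-cis.

The forecaster reasoned that both new bonds would close in one pericyclic step. It reasoned that the trifluoromethyl ketone would pull electron density out of the alkene, and that this should make the climb easier than for a plain alkene. The forecaster judged that the way the two partners are joined would be the electronically better one. For the energy of reaction, the forecaster argued that two pi bonds would be traded for two sigma bonds, and that the lost conjugation between alkene and ketone would be made good only in part. A strongly negative reaction energy was therefore expected.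

For the energies a convention is needed: the level is ωB97M-V/def2-TZVP//B3LYP-D3(BJ)/def2-SVP in the gas phase and the energies are given in electronic energy, unless something else is named; a barrier is counted from the separated molecules. The calculation gives a barrier in electronic energy above the separated molecules at ωB97M-V/def2-TZVP//B3LYP-D3(BJ)/def2-SVP in the gas phase that comes to 3.3 kcal/mol. On the height of this saddle point, the blind forecast of 13.0 kcal/mol for the barrier in electronic energy above the separated molecules at ωB97M-V/def2-TZVP//B3LYP-D3(BJ)/def2-SVP in the gas phase came out 9.7 kcal/mol too high. The product side is reached with a reaction energy of -32.4 kcal/mol in electronic energy between the separate, relaxed molecules of the two sides at ωB97M-V/def2-TZVP//B3LYP-D3(BJ)/def2-SVP in the gas phase. The blind forecast of -31.0 kcal/mol for the reaction energy in electronic energy between the separate, relaxed molecules of the two sides at ωB97M-V/def2-TZVP//B3LYP-D3(BJ)/def2-SVP in the gas phase came out 1.4 kcal/mol too high, which counts as a hit.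

The same saddle point can be quoted in other kinds of energy. Zero-point energy is the vibrational energy that a molecule keeps even in its lowest vibrational state. With it included, the optimised structures yield a barrier in electronic energy with zero-point energy above the separated molecules at ωB97M-V/def2-TZVP//B3LYP-D3(BJ)/def2-SVP in the gas phase that comes to 5.0 kcal/mol. The thermal terms then lead to a barrier in enthalpy above the separated molecules at ωB97M-V/def2-TZVP//B3LYP-D3(BJ)/def2-SVP in the gas phase that comes to 4.4 kcal/mol. Next comes a barrier in free energy (harmonic, 1 atm) above the separated molecules at ωB97M-V/def2-TZVP//B3LYP-D3(BJ)/def2-SVP in the gas phase that comes to 17.9 kcal/mol. Treating the low modes differently results in a barrier in free energy (low modes after Grimme, 1 atm) above the separated molecules at ωB97M-V/def2-TZVP//B3LYP-D3(BJ)/def2-SVP in the gas phase that comes to 18.7 kcal/mol. The change of standard state leaves a barrier in free energy (low modes after Grimme, 1 M) above the separated molecules at ωB97M-V/def2-TZVP//B3LYP-D3(BJ)/def2-SVP in the gas phase that comes to 16.8 kcal/mol.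

The level of theory is the next thing to vary: with the saddle point and the minima on both sides kept as optimised at B3LYP-D3(BJ)/def2-SVP, the barrier in electronic energy above the separated molecules in the gas phase comes to -0.8 kcal/mol at B3LYP-D3(BJ)/def2-SVP, 3.8 kcal/mol at ωB97X-D/6-311+G(d,p), 5.3 kcal/mol at ωB97X-D/def2-TZVP and 3.3 kcal/mol at ωB97M-V/def2-TZVP. Against the level of the geometry, going from B3LYP-D3(BJ)/def2-SVP to ωB97X-D/6-311+G(d,p)//B3LYP-D3(BJ)/def2-SVP, in electronic energy in the gas phase, raises the barrier, counted from the separated molecules, by 4.6 kcal/mol. Likewise, going from B3LYP-D3(BJ)/def2-SVP to ωB97X-D/def2-TZVP//B3LYP-D3(BJ)/def2-SVP, in electronic energy in the gas phase, raises the barrier, counted from the separated molecules, by 6.2 kcal/mol.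

The medium comes at the end. For acetonitrile, going from the gas phase to a conductor-like polarizable continuum model of acetonitrile at B3LYP-D3(BJ)/def2-SVP, in electronic energy, raises the barrier, counted from the separated molecules, by 1.2 kcal/mol, whereas going from the gas phase to the SMD (solvation model based on density) continuum model of acetonitrile at B3LYP-D3(BJ)/def2-SVP, in electronic energy, moves the barrier, counted from the separated molecules, by 0.0 kcal/mol, which counts as about the same. For toluene, going from the gas phase to a conductor-like polarizable continuum model of toluene at B3LYP-D3(BJ)/def2-SVP, in electronic energy, moves the barrier, counted from the separated molecules, by 0.6 kcal/mol, which counts as about the same, and going from the gas phase to the SMD (solvation model based on density) continuum model of toluene at B3LYP-D3(BJ)/def2-SVP, in electronic energy, moves the barrier, counted from the separated molecules, by 0.3 kcal/mol, which counts as about the same.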